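`CO[C:5](=[CH2:9])[O:4][CH2:6][C:8]#[C:3]c1cccc(C(F)(F)F)c1`

On C5 sit a methoxy group and O4, and a double bond joins C5 to the methylene end C9. O4 leads on to the methylene carbon C6, which is attached to the triple bond C8-C3, and C3 carries an aryl ring bearing a trifluoromethyl group. The step as drawn is `CO[C:5](=[CH2:9])[O:4][CH2:6][C:8]#[C:3]c1cccc(C(F)(F)F)c1>>CO[C:5]([CH2:9][C:3](c1cccc(C(F)(F)F)c1)=[C:8]=[CH2:6])=[O:4]`. The step drawn here, read from left to right, is a propargyl Claisen-type [3,3]-sigmatropic rearrangement to an allene. The drawing shows that C9-C3 forms and O4-C6 breaks, while C5-O4 rises to a double bond and C9-C5 drops to a single bond. C3, C8 and C6 become an allene, and O4 becomes the carbonyl oxygen of an ester. At the transition state the reacting atoms form a ring of six atoms.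

The forecaster reasoned that the methoxy group on C5 would make C9 electron-rich and lower the barrier. It reasoned that the more linear arrangement at C8 and C3 would add some cost. The forecaster expected the aryl ring to stabilize the negative charge building at C3. For the overall energy, the forecaster reasoned that the new ester carbonyl would make the reaction clearly exothermic. It expected the passage from alkyne to allene to be roughly neutral.

Energies are given in electronic energy at ωB97M-V/def2-TZVP//B3LYP-D3(BJ)/def2-SVP in the gas phase and a barrier is counted from the reactant at its lowest located minimum, unless something else is named. The calculation finds a barrier that comes to 26.8 kcal/mol above the reactant at its lowest located minimum, in electronic energy at ωB97M-V/def2-TZVP//B3LYP-D3(BJ)/def2-SVP in the gas phase. The blind forecast of 26.0 kcal/mol for the barrier in electronic energy above the reactant at its lowest located minimum at ωB97M-V/def2-TZVP//B3LYP-D3(BJ)/def2-SVP in the gas phase lies 0.8 kcal/mol under the calculated value and counts as a hit.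

The same saddle point can be quoted in other kinds of energy. With zero-point energy included, the calculation has a barrier that comes to 25.2 kcal/mol above the reactant at its lowest located minimum, in electronic energy with zero-point energy at ωB97M-V/def2-TZVP//B3LYP-D3(BJ)/def2-SVP in the gas phase. Enthalpy gives a barrier that comes to 25.0 kcal/mol above the reactant at its lowest located minimum, in enthalpy at ωB97M-V/def2-TZVP//B3LYP-D3(BJ)/def2-SVP in the gas phase. The free energy of activation is the difference in free energy between the transition state and the reactant. The harmonic treatment yields a barrier that comes to 27.8 kcal/mol above the reactant at its lowest located minimum, in free energy (harmonic, 1 atm) at ωB97M-V/def2-TZVP//B3LYP-D3(BJ)/def2-SVP in the gas phase. Moving the standard state brings a barrier that comes to 27.8 kcal/mol above the reactant at its lowest located minimum, in free energy (harmonic, 1 M) at ωB97M-V/def2-TZVP//B3LYP-D3(BJ)/def2-SVP in the gas phase. The treatment of the low modes produces a barrier that comes to 26.4 kcal/mol above the reactant at its lowest located minimum, in free energy (low modes after Grimme, 1 atm) at ωB97M-V/def2-TZVP//B3LYP-D3(BJ)/def2-SVP in the gas phase. With the standard state moved once more, the figure is a barrier that comes to 26.4 kcal/mol above the reactant at its lowest located minimum, in free energy (low modes after Grimme, 1 M) at ωB97M-V/def2-TZVP//B3LYP-D3(BJ)/def2-SVP in the gas phase.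

All of these count from the reactant at its lowest located minimum. The minimum at the reactant end of the path is a starting point of its own, and from it the calculation has a barrier that comes to 23.2 kcal/mol above the minimum at the reactant end of the path, in electronic energy at ωB97M-V/def2-TZVP//B3LYP-D3(BJ)/def2-SVP in the gas phase.

Where the step leads remains. The calculation arrives at a reaction energy of -38.7 kcal/mol between the reactant and the product, each at its lowest located minimum, in electronic energy at ωB97M-V/def2-TZVP//B3LYP-D3(BJ)/def2-SVP in the gas phase. The blind forecast of -22.0 kcal/mol for the reaction energy in electronic energy between the reactant and the product, each at its lowest located minimum at ωB97M-V/def2-TZVP//B3LYP-D3(BJ)/def2-SVP in the gas phase lies 16.7 kcal/mol over the calculated value. The path carries a reaction energy of -41.2 kcal/mol between the minima at the two ends of the path, in electronic energy at ωB97M-V/def2-TZVP//B3LYP-D3(BJ)/def2-SVP in the gas phase. The same path shows a reaction energy of -41.5 kcal/mol between the minima at the two ends of the path, in electronic energy at B3LYP-D3(BJ)/def2-SVP in the gas phase.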